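Let us put the reaction on the board: `COC(=O)C[N+:2](=[CH2:6])[O-:7].CO[CH:5]=[CH2:1]>>COC(=O)C[N:2]1[CH2:6][C@H:5](OC)[CH2:1][O:7]1`. The dipole `[CH2:6]=[N+:2]([O-:7])CC(=O)OC` has N2 in the middle, with an ester arm on it, and C6 and O7 are its two ends. The alkene `[CH2:1]=[CH:5]OC` has a methoxy group on C5, and C1 is its methylene end. C6-C5 and O7-C1 are the two new bonds, and they close a ring of five atoms in `COC(=O)C[N:2]1[CH2:6][C@H:5](OC)[CH2:1][O:7]1`. Now we change one thing: the methoxy group goes, and a nitro group takes its place in `[CH2:1]=[CH:5][N+](=O)[O-]`. That group sits directly on C5, an atom that forms a new bond.

From the structures, the forecaster reasoned that the nitro group would pull density from the alkene and leave C5 electron-poor, mistaking C5 for the electrophilic site, which in this nitroalkene is the far carbon, C1. It also mistook the carbon end of the dipole for the nucleophilic end, which in a nitrone is the oxygen, and so reasoned that the carbon end would be a matched partner for C5. With the methoxy group the forecaster expected a mismatch with the polarisation of both partners. The forecaster expected the nitro member to have the lower barrier, and it guessed a size for the gap.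

The setting, unless another is named: electronic energy, ωB97M-V/def2-TZVP//B3LYP-D3(BJ)/def2-SVP, the gas phase, with a barrier measured from the separated molecules. We begin with the order of the two members: the blind forecast that the nitro member would have the lower barrier holds: the barrier in electronic energy above the separated molecules at ωB97M-V/def2-TZVP//B3LYP-D3(BJ)/def2-SVP in the gas phase for the methoxy member, 16.6 kcal/mol, is higher than that for the nitro member, 2.7 kcal/mol. The blind forecast of 5.0 kcal/mol for the gap by which the nitro member would lie below the other, both barriers taken in electronic energy above the separated molecules at ωB97M-V/def2-TZVP//B3LYP-D3(BJ)/def2-SVP in the gas phase, came out 8.9 kcal/mol too small. In the calculation, the barrier in electronic energy above the separated molecules at ωB97M-V/def2-TZVP//B3LYP-D3(BJ)/def2-SVP in the gas phase of the nitro member lies 13.9 kcal/mol below that of the methoxy member.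

Now we look at each transition state. The group stands on C5. The bond to ask about now is C6-C5. In the optimised structures, C6-C5 at the transition state of the methoxy member, 2.15 Å, is shorter than that bond at the transition state of the nitro member, 2.27 Å. Then we turn to O7-C1, the other new bond. Here O7-C1 at the transition state of the methoxy member, 2.15 Å, is longer than that bond at the transition state of the nitro member, 1.94 Å.

Bond orders are Wiberg bond orders in the IAO basis, at B3LYP-D3(BJ)/def2-SVP. With that on the board, we ask how far each bond has come. For the carbon-carbon bond, the share of its change in bond order that C6-C5 has made at the transition state of the nitro member, 31%, is smaller than that at the transition state of the methoxy member, 42%. For the carbon-oxygen bond, the share of its change in bond order that O7-C1 has made at the transition state of the methoxy member, 36%, is smaller than that at the transition state of the nitro member, 44%. On the position along the path, the transition state is early in both members.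

At the end of the step, the reaction energy in electronic energy between the separate, relaxed molecules of the two sides at ωB97M-V/def2-TZVP//B3LYP-D3(BJ)/def2-SVP in the gas phase for the methoxy member, -32.9 kcal/mol, is higher than that for the nitro member, -37.2 kcal/mol. We return to the barriers for a second reading, where the barrier in electronic energy above the separated molecules at B3LYP-D3(BJ)/def2-SVP in the gas phase for the methoxy member, 10.1 kcal/mol, is higher than that for the nitro member, -3.3 kcal/mol.

Does the O7-C1 distance at the transition state go along with the barrier in this pair?

In this pair the lower barrier in electronic energy above the separated molecules at ωB97M-V/def2-TZVP//B3LYP-D3(BJ)/def2-SVP in the gas phase goes with the shorter O7-C1 distance at the transition state.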